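`O=[N+]([O-])c1ccc([CH2:11]/[CH:2]=[CH:1]\[CH:10]=[CH:5]/[CH:9]=[CH2:6])cc1>>O=[N+]([O-])c1ccc(/[CH:11]=[CH:2]/[CH:1]=[CH:10]\[CH:5]=[CH:9]/[CH3:6])cc1`

`CC(C)(C)[CH2:11]/[CH:2]=[CH:1]\[CH:10]=[CH:5]/[CH:9]=[CH2:6]>>CC(C)(C)/[CH:11]=[CH:2]/[CH:1]=[CH:10]\[CH:5]=[CH:9]/[CH3:6]`

One class holds both reactions shown: taken from left to right as drawn, either one is a [1,7]-sigmatropic hydrogen shift.

Same in both reactions: the seven-carbon chain C11, C2, C1, C10, C5, C9, C6, and the hydrogen H11 that changes its partner. On the left-hand side of either reaction, C11 is a saturated carbon holding H11, one further hydrogen and the varied group, and C6 is a methylene end. On the right-hand side of either reaction, C6 is a methyl carbon, and C11 keeps the varied group and one hydrogen. The bonds, told once for both members: H11-C6 forms and H11-C11 breaks. C11-C2 rises to a double bond, C1-C10 rises to a double bond, and C5-C9 rises to a double bond. C2-C1 drops to a single bond, C10-C5 drops to a single bond, and C9-C6 drops to a single bond. The one thing changed from member to member is the group on C11. In the 4-nitrophenyl member it is a benzene ring joined to C11 through a ring carbon, with the nitro group further off, at the para position of that ring. In the tert-butyl member it is a quaternary carbon bearing three methyl groups, joined directly to C11. In both members, and on both sides of each reaction, the group stands on C11, an atom whose bonds change.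

The structures of reactants and products were optimised once, at B3LYP-D3(BJ)/def2-SVP, and their harmonic frequencies come from that level too; two reaction energies within 1.0 kcal/mol of each other are too close to call; otherwise the more negative one is named as the lower; only the kind of energy changes; level and medium stay B3LYP-D3(BJ)/def2-SVP and the gas phase; one definition serves both members: right-hand side less left-hand side, taken between the reactant and the product, each at its lowest located minimum; each free energy is that of ideal gases at 1 atm and 298.15 K.

The 4-nitrophenyl member's reaction energy in electronic energy amounts to -8.1 kcal/mol, the tert-butyl member's to -2.5 kcal/mol; the 4-nitrophenyl member's reaction energy is the lower of the two, by 5.6 kcal/mol.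

The 4-nitrophenyl member has a reaction energy of -8.0 kcal/mol in free energy, the tert-butyl member one of -3.2 kcal/mol: a difference of 4.8 kcal/mol, and the 4-nitrophenyl member lies lower.

The tert-butyl member's reaction energy less the 4-nitrophenyl member's equals the energy of an exchange on paper, in which the tert-butyl member's reaction runs forwards and the 4-nitrophenyl member's backwards.

The step from electronic energy to free energy changes the reaction energy of the 4-nitrophenyl member by +0.1 kcal/mol and that of the tert-butyl member by -0.7 kcal/mol; the difference reads +5.6 kcal/mol in electronic energy and +4.8 kcal/mol in free energy and so changes by 0.8 kcal/mol.

From 63 reactions of this class 140 pairs were formed and counted: a pair's difference changes by a median of 0.5 kcal/mol, against 0.3 kcal/mol for a reaction energy alone, both as sizes; in eight pairs out of ten the change is 0.8 kcal/mol or less; ranking is possible in electronic energy for 90 pairs: in free energy the ranking comes out the same in 80, opposite in none, too close to call in 10; this pair was itself counted.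

In the case of one more pair from this class, take the difference as it stands in electronic energy and use that value in free energy: eight pairs out of ten stay within 0.8 kcal/mol; the lower member stays the lower in 80 of 90 pairs that can be ranked; single reaction energies are shifted no more than differences in this class: 0.3 kcal/mol against 0.5 kcal/mol in the median; agreement between the two settings is counted; the accuracy of the harmonic treatment is a separate matter.

This pair: a change of 0.8 kcal/mol in the difference, within the 0.8 kcal/mol that covers eight pairs in ten; the 4-nitrophenyl member stays the lower member, in electronic energy and in free energy.

How often such an estimate holds was counted on some computed cases of the class; for further cases it may hold less often.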